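The bonds to be made and broken can be read from the labels of `COC(=O)[C:5]1=[C:2](C(F)(F)F)[CH2:8][C:7](=O)[O:3][CH2:4]1>>COC(=O)[C:5]([C:2](C(F)(F)F)=[CH2:8])=[CH2:4].O=[C:7]=[O:3]`. C8-C7 and C4-O3 break. C8-C2, C5-C4 and O3-C7 rise to double bonds, and C2-C5 drops to a single bond. Every one of these pairs of atoms is already joined in the reactant, so no new connection between separate atoms appears.

What does the reactant look like? `COC(=O)[C:5]1=[C:2](C(F)(F)F)[CH2:8][C:7](=O)[O:3][CH2:4]1` is a six-membered ring holding one oxygen atom, O3, and one carbon-carbon double bond, between C5 and C2. Going round from C5, the next atom is C2, which bears the trifluoromethyl group. Then come the methylene carbon C8, the carbonyl carbon C7, the ring oxygen O3 and the methylene carbon C4, which is bonded to C5. C5 bears the methyl ester group.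

What leaves the ring? C7 and O3 leave it, along with the carbonyl oxygen on C7, as carbon dioxide, `O=[C:7]=[O:3]`. In that molecule O3 is bonded to C7 alone, and C7 carries its two oxygen atoms and no carbon.

What remains? The four carbons C4, C5, C2 and C8 stay behind as an open chain, the diene `[CH2:4]=[C:5]([C:2](=[CH2:8])C(F)(F)F)C(=O)OC`. Its two double bonds are C5-C4 and C8-C2, with the methylene carbons C4 and C8 at the two termini, and C2-C5 is the single bond between them. The ester group stays on C5 and the trifluoromethyl group stays on C2.

How high is the saddle point that lies between this ring and the two products?

Each number in a solvent rests on single points at the gas-phase geometries, in electronic energy at B3LYP-D3(BJ)/def2-SVP, and is set against the gas phase; the barrier is counted from the minimum at the reactant end of the path; up to 0.5 kcal/mol counts as about the same. The calculation gives a barrier of 42.2 kcal/mol in the gas phase.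

With the conductor-like model, acetonitrile leaves the barrier unchanged to the tenth of a kcal/mol; toluene raises it by 0.1 kcal/mol: both count as about the same as in the gas phase. With SMD, acetonitrile raises the barrier by 0.5 kcal/mol; toluene raises it by 0.6 kcal/mol: the first counts as about the same as in the gas phase. The conductor-like model and SMD lie within 0.5 kcal/mol of each other in the barrier, for each solvent.

The charges are IAO charges. The labelled atoms are the ring atoms C5, C2, C8, C7, O3 and C4 as drawn, where C8-C7 and C4-O3 break, C8-C2, C5-C4 and O3-C7 rise to double bonds, and C2-C5 drops to a single bond. At the transition state the labelled atoms bear 0.17 e more charge, signs aside, than at the reactant end of the path. Take 100 steps computed alike whose labelled atoms bear over 0.10 e more charge, signs aside, at the transition state: acetonitrile in the conductor-like model lowers the barrier in 64 of them, leaves it about the same in 20 and raises it in 16; this step is among the 20 with about the same barrier; in SMD acetonitrile leaves this step's barrier about the same.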